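On seeing `C[C:3]([CH3:1])=[C:8](C)[C:5](c1ccco1)=[O:2]>>C[C:3](=[CH2:1])/[C:8](C)=[C:5](/c1ccco1)[OH:2]`, the forecaster pictured H1 shared between C1 and O2 in a cyclic array of C1, C3, C8, C5, O2 and H1. The step drawn here, read from left to right, is a [1,5] sigmatropic shift of hydrogen from a methyl group, cis to the carbonyl group, to the oxygen of an enone or enal, giving a dienol. In the drawing, C1 is a methyl carbon on C3, and C3 carries a second methyl group. C3 is double-bonded to C8, which bears a methyl group of its own and is joined to C5. C5 holds O2 as its carbonyl oxygen and also bears a furan ring, attached through the ring carbon next to the ring oxygen. Reading across the arrow, H1-O2 forms and H1-C1 breaks. C1-C3 rises to a double bond and C8-C5 rises to a double bond. C3-C8 drops to a single bond and C5-O2 drops to a single bond.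

The forecaster reasoned that the reactant would need to bring the carbonyl group onto the same side as the methyl group that gives up H1. It reasoned that the two methyl groups and the furan ring would make that arrangement costly. The forecaster judged that the furan ring would stabilize both the ketone and the developing enol and would therefore have little effect on the barrier. The forecaster mistook the C1 methyl group, which is allylic, for an unactivated one and so assumed that its carbon-hydrogen bond would be hard to break. The dienol was expected to be less stable than the ketone, since a carbon-oxygen double bond would be traded for a carbon-carbon double bond. The step should therefore be uphill, and that cost should add to the barrier. The same reasoning should displace the transition state toward the product. The bond from H1 to O2 should then be short already, and the bond from H1 to C1 should be stretched well beyond its normal length. The forecaster concluded that the transition state would be late.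

The geometry comes next. In the calculation, the moving hydrogen starts out on carbon with H1-C1 measuring 1.09 Å at the reactant end of the path. The saddle point of the path has H1-C1 measuring 1.38 Å at the transition state. The forecast of 1.38 Å for H1-C1 is exactly the calculated value and counts as a hit. The partner on the oxygen side appears as H1-O2 measuring 1.24 Å. The forecast of 1.24 Å for H1-O2 is exactly the calculated value and counts as a hit. The dienol then carries its hydroxyl group with H1-O2 measuring 0.97 Å at the product end of the path.

How far has each bond come at the saddle point? For this question, charges are IAO charges and bond orders are Wiberg bond orders in the IAO basis, at B3LYP-D3(BJ)/def2-SVP. The moving hydrogen is bound by H1-C1 with a bond order of 0.44 at the transition state and H1-O2 with a bond order of 0.42. The bonds of the chain show C1-C3 with a bond order of 1.35 and C8-C5 with a bond order of 1.32. Beside them stand C3-C8 with a bond order of 1.37 and C5-O2 with a bond order of 1.34. H1-O2 stands at 51% of its change in bond order, and H1-C1 stands at 56% of its change in bond order. On average the two forming and breaking bonds stand at 54% of their change in bond order, with a synchronicity of 0.96 at the transition state. At the transition state, H1-C1 and H1-O2 are about equally far along. The path runs in one stage. On the position of the saddle point along the path, the blind forecast that the transition state would be late does not hold: this is a central transition state.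

Charges on the three atoms of the transfer compare the two points directly. The migrating atom goes from a charge of 0.15 e on H1 at the reactant end of the path to a charge of 0.27 e on H1 at the transition state. The carbon it leaves goes from a charge of -0.39 e on C1 at the reactant end of the path to a charge of -0.46 e on C1 at the transition state. The oxygen it approaches goes from a charge of -0.43 e on O2 at the reactant end of the path to a charge of -0.46 e on O2 at the transition state.

The energies remain. For all that comes now, unless the sentence names something else, read every energy as free energy (low modes after Grimme, 1 atm) at ωB97M-V/def2-TZVP on geometries from B3LYP-D3(BJ)/def2-SVP in the gas phase and every barrier as measured from the reactant at its lowest located minimum. Between the two ends of the step the calculation finds an 11.5 kcal/mol reaction energy between the reactant and the product, each at its lowest located minimum, in free energy (low modes after Grimme, 1 atm) at ωB97M-V/def2-TZVP//B3LYP-D3(BJ)/def2-SVP in the gas phase. The surrounding medium is the next question. At B3LYP-D3(BJ)/def2-SVP, in electronic energy, the SMD (solvation model based on density) continuum model of toluene in place of the gas phase moves the barrier, counted from the reactant at its lowest located minimum, by 0.8 kcal/mol: the two values count as about the same. At B3LYP-D3(BJ)/def2-SVP, in electronic energy, the SMD (solvation model based on density) continuum model of acetonitrile in place of the gas phase raises the barrier, counted from the reactant at its lowest located minimum, by 1.4 kcal/mol. Last comes the climb itself, across several functionals: on the geometries optimised at B3LYP-D3(BJ)/def2-SVP, the saddle point's and those of the minima on both sides, the barrier in free energy (low modes after Grimme, 1 atm) above the reactant at its lowest located minimum in the gas phase comes to 24.3 kcal/mol at B3LYP-D3(BJ)/def2-SVP, 28.7 kcal/mol at B3LYP/6-31G(d), 27.9 kcal/mol at M06-2X/def2-TZVP, 24.3 kcal/mol at PBE0-D3(BJ)/def2-TZVP and 28.9 kcal/mol at ωB97M-V/def2-TZVP. The blind forecast of 37.0 kcal/mol for the barrier in free energy (low modes after Grimme, 1 atm) above the reactant at its lowest located minimum at ωB97M-V/def2-TZVP//B3LYP-D3(BJ)/def2-SVP in the gas phase lies 8.1 kcal/mol over the calculated value.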